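On seeing `C[Si](C)(C)[C:9]([N:2](C)[CH2:8][CH:5]=[CH2:1])=[CH2:4]` beside `C[Si](C)(C)/[C:9](=[N:2]/C)[CH2:4][CH2:1][CH:5]=[CH2:8]`, the forecaster thought at once of a shift through a six-membered array of reacting atoms in the chair shape. What can be read off the drawings alone? C4-C1 forms. N2-C8 breaks. C9-N2 rises to a double bond, and so does C8-C5. C4-C9 drops to a single bond, and C5-C1 does likewise. A trimethylsilyl group stands on C9 and a methyl group on N2. That much needs no calculation; everything else does.

How would the two main bonds stand at the saddle point? The forecaster reasoned that the lone pair on nitrogen would make the enamine end rich in electrons. It reasoned further that the silyl group should support positive character developing at C9 and at nitrogen. From both effects it expected the nitrogen-carbon bond to loosen somewhat while the new carbon-carbon bond was still not tight. The breaking bond should therefore be clearly stretched, and the forming bond was expected to be somewhat longer still.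

Where on the path would the saddle point lie? The forecaster judged the reaction to be strongly downhill, so the transition state should not be late. It argued also that a bond would have to be broken substantially ahead of the new one forming, so it would not call the transition state early either. The forecaster concluded that it would be central.

How high would the barrier be? The forecaster thought that a neutral enamine would rearrange on heating but would need a real push. It expected an entropic cost for organising the chair, and it assumed that the silyl group would give only some help.

Now to what has to be known, one item at a time. The first item is whether the chair ring of six reacting atoms is passed in one go, and here the path has a single stage. The optimised saddle point has a single imaginary frequency of 498i cm-1. Which bonds move in that mode? Here of the stretching of the two forming and breaking bonds in the imaginary mode, C4-C1 makes up 46%, and of the stretching of the two forming and breaking bonds in the imaginary mode, N2-C8 makes up 54%.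

Next, the distances. The forming bond is found as C4-C1 at 2.21 Å at the transition state, on its way to C4-C1 at 1.55 Å at the product end of the path. On this distance, the blind forecast of 2.25 Å for C4-C1 at the transition state came out 0.04 Å too long, which counts as a hit. The breaking bond starts as N2-C8 at 1.46 Å at the reactant end of the path and the calculation has N2-C8 at 2.02 Å at the transition state. The forecast of 2.05 Å for N2-C8 came out 0.03 Å too long, which counts as a hit.

Distances alone do not say how much bonding is left, and that calls for bond orders. A word on definitions: charges are IAO charges and bond orders are Wiberg bond orders in the IAO basis, at B3LYP-D3(BJ)/def2-SVP. The saddle point shows a C4-C1 bond order of 0.40 at the transition state and an N2-C8 bond order of 0.46. The four bonds that change their order come next, with a C9-N2 bond order of 1.39 and a C8-C5 bond order of 1.41. The other pair shows a C4-C9 bond order of 1.46 and a C5-C1 bond order of 1.49. Set against the two ends of the path, C4-C1 has covered 40% of the way to its product bond order, while N2-C8 has covered 53% of the way to its product bond order. In the calculation, on average the two forming and breaking bonds stand at 47% of their change in bond order. As to the place of the saddle point, the blind forecast that the transition state would be central holds: the transition state is central.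

Do the charges shift along the way? Nitrogen carries a charge of -0.18 e on N2 at the reactant end of the path and a charge of -0.27 e on N2 at the transition state. By these charges, the forecaster's expectation of positive character developing at nitrogen does not hold. For the enamine terminus the computed values are a charge of -0.38 e on C4 at the reactant end of the path and a charge of -0.28 e on C4 at the transition state.

What remains is the energy, and it must be clear what is counted from where: the level is ωB97M-V/def2-TZVP//B3LYP-D3(BJ)/def2-SVP in the gas phase and the energies are given in free energy (low modes after Grimme, 1 atm), unless something else is named; a barrier is counted from the reactant at its lowest located minimum. Across the whole step the calculation gives a reaction energy in free energy (low modes after Grimme, 1 atm) between the separate, relaxed molecules of the two sides at ωB97M-V/def2-TZVP//B3LYP-D3(BJ)/def2-SVP in the gas phase that comes to -6.0 kcal/mol. The climb to the chair saddle point comes out as a barrier in free energy (low modes after Grimme, 1 atm) above the reactant at its lowest located minimum at ωB97M-V/def2-TZVP//B3LYP-D3(BJ)/def2-SVP in the gas phase that comes to 40.3 kcal/mol. Here the blind forecast of 27.0 kcal/mol for the barrier in free energy (low modes after Grimme, 1 atm) above the reactant at its lowest located minimum at ωB97M-V/def2-TZVP//B3LYP-D3(BJ)/def2-SVP in the gas phase came out 13.3 kcal/mol too low.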